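The groups at the reacting atoms can be read straight off the drawing: `Fc1ccccc1[C:2]#[N+:6][S-:7].Cl[C:3]#[CH:8]>>Fc1ccccc1-[c:2]1[n:6][s:7][cH:8][c:3]1Cl`. As drawn, from left to right, this step is a 1,3-dipolar cycloaddition of a nitrile sulfide to an alkyne. On the left stands the nitrile sulfide, a chain of three atoms: C2, N6 and S7. C2 carries a benzene ring with a fluorine on the ring carbon next to the point of attachment, and a triple bond joins C2 to N6. N6 carries a formal positive charge, and S7, at the end of the chain, carries a formal negative charge and has no other substituent. Its partner is chloroacetylene, an alkyne of two carbons: C3 bears the chlorine, C8 bears a hydrogen, and a triple bond joins them. On the right stands one molecule, an isothiazole, with a five-membered ring and no formal charges. The ring runs C2, N6, S7, C8, C3 and back to C2. The new bonds are C2-C3, which joins the aryl-bearing carbon to the chlorine-bearing carbon, and S7-C8, which joins the sulfur to the hydrogen-bearing carbon. Both triple bonds are gone: C2-N6 and C3-C8 are ring bonds on the right. Each reaction energy is taken between the separate, relaxed molecules of the two sides; only the level of the energy changes: the geometries are those of B3LYP-D3(BJ)/def2-SVP; the energies are electronic, in the gas phase. At B3LYP-D3(BJ)/def2-SVP this step's reaction energy is -83.3 kcal/mol; at ωB97M-V/def2-TZVP it is -91.3 kcal/mol; that is a shift of -8.0 kcal/mol. For this class (396 counted steps), the shift has its median at -6.5 kcal/mol; -8.3 kcal/mol to -4.7 kcal/mol holds eight of ten; this step is among those counted and lies inside that span. For a further step of this class, its reaction energy at B3LYP-D3(BJ)/def2-SVP less 6.5 kcal/mol stands for the one at ωB97M-V/def2-TZVP, give or take 1.8 kcal/mol, as far as that span reaches from the median; the margin tells how well the one level can stand in for the other in this class, not how accurate either is. On this step: -83.3 kcal/mol less 6.5 kcal/mol gives -89.8 kcal/mol; the calculation at ωB97M-V/def2-TZVP has -91.3 kcal/mol; 1.5 kcal/mol apart, inside the margin.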